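A forecaster could see the drawn ring, the groups on it, and which two bonds break. The energies and lengths of the calculation stayed hidden from it. The step on the page is `C[Si](C)(C)[C:8]1=[C:7](C#N)[C:6](=[O:10])[C:3](=[O:5])[O:1]1>>C[Si](C)(C)[C:8]([C:7](C#N)=[C:6]=[O:10])=[O:1].[C-:3]#[O+:5]`. As drawn, from left to right, this step is a loss of carbon monoxide from a furan-2,3-dione to an alpha-oxoketene.

Read the starting material as a chemist reads any drawing. The ring has five atoms: O1, C3, C6, C7 and C8. C3 carries O5 as a carbonyl group, and C6 carries O10 as a second one, and these two carbonyl carbons are bonded to each other. O1 links C3 to C8. C7 bears the cyano group, C8 bears the trimethylsilyl group, and a double bond joins C7 and C8. Both bonds to C3 in the ring must break, O1-C3 and C3-C6, and C3 departs with O5 as `[C-]#[O+]`. The four ring atoms left behind open into the chain of `C[Si](C)(C)[C:8](=[O:1])[C:7](=[C:6]=[O:10])C#N`. In that chain C6-C7 rises to a double bond, C7-C8 drops to a single bond, and O1-C8 rises to a double bond.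

From there the forecaster worked toward a transition state. The forecaster reasoned that the bond between the two carbonyl carbons was the weakest in the ring and should stretch the furthest. It thought that O1-C3 would lag, held back by its ester-type stabilisation. It reasoned that this bond would give way only once the departing carbon monoxide could pull electrons into its own triple bond. So O1 should still be attached to a good degree at the top of the climb, with its bond to C3 only moderately lengthened. The forecaster argued that breaking two ring sigma bonds of a conjugated dione would call for a barrier like those of thermal decarbonylations that need strong heating. It concluded that the transition state should be central, neither early nor late.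

Now the calculation. What follows is electronic energy at ωB97M-V/def2-TZVP on geometries from B3LYP-D3(BJ)/def2-SVP in the gas phase, with each barrier counted from the minimum at the reactant end of the path, wherever nothing else is named. For the whole step it gives a reaction energy of 16.1 kcal/mol at ωB97M-V/def2-TZVP//B3LYP-D3(BJ)/def2-SVP in the gas phase, in electronic energy, between the minima at the two ends of the path. The climb itself comes to a barrier of 29.5 kcal/mol at ωB97M-V/def2-TZVP//B3LYP-D3(BJ)/def2-SVP in the gas phase, in electronic energy, above the minimum at the reactant end of the path. The blind forecast of 33.0 kcal/mol for the barrier in electronic energy above the minimum at the reactant end of the path at ωB97M-V/def2-TZVP//B3LYP-D3(BJ)/def2-SVP in the gas phase came out 3.5 kcal/mol too high.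

Next come the two ring bonds that break. In the optimised structures the carbon-oxygen link runs from O1-C3 at 1.40 Å at the reactant end of the path to O1-C3 at 2.17 Å at the transition state. The forecast of 1.72 Å for O1-C3 came out 0.45 Å too short. The link between the carbonyl carbons runs from C3-C6 at 1.56 Å at the reactant end of the path to C3-C6 at 2.21 Å at the transition state. The forecast of 2.05 Å for C3-C6 came out 0.16 Å too short.

To see how the whole molecule looks at the top, a chemist wants bond orders and charges. The bond orders are of Wiberg's kind, in the IAO basis and the charges are IAO charges, at B3LYP-D3(BJ)/def2-SVP. The two breaking bonds come out as O1-C3 with a bond order of 0.19 at the transition state and C3-C6 with a bond order of 0.27. The ring around them shows O1-C8 with a bond order of 1.71, C6-C7 with a bond order of 1.39 and C7-C8 with a bond order of 1.09. Off the ring, the two carbonyl bonds carry C3-O5 with a bond order of 2.43 and C6-O10 with a bond order of 2.04. The charges on the two carbons of the breaking link run from 0.47 e on C3 at the reactant end of the path to 0.24 e on C3 at the transition state, and from 0.31 e on C6 at the reactant end of the path to 0.46 e on C6 at the transition state.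

That leaves the course of the path. The path runs in one stage, and along the path O1-C3 changes before C3-C6. O1-C3 has covered 82% of the way to its product bond order at the transition state, and C3-C6 has covered 69% of the way to its product bond order. The forecaster's guess that O1-C3 would lag behind C3-C6 does not hold. On average the two breaking bonds stand at 76% of their change in bond order. The blind forecast that the transition state would be central does not hold: the transition state is late.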